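What sits next to the metal? Look at the step: `Clc1ccc2c(c1)[C:3](=[O:4])C[C@H](c1ccccn1)O2.[RuH:1]<-1<-2<-3<-4<-56(<-[cH]7[cH]1[cH]2[cH]5[cH]3[cH]47)<-[NH:6](CC[O]6)C>>Clc1ccc2c(c1)[C@H:3]([OH:4])C[C@H](c1ccccn1)O2.[Ru:1]<-1<-2<-3<-4<-56(<-[cH]7[cH]5[cH]1[cH]2[cH]4[cH]37)[O]CC[N:6]6C`. In the starting complex Ru1 carries benzene and an amino alkoxide, and beside them H1 sits on Ru1 as a hydride, while H6 sits on N6, the nitrogen of the chelate. The source of energies and geometries is the neural network potential OrbMol v2. An arrow shows a ligand atom that lends electrons to the metal, and arrows from neighbouring carbons stand for one side-on hold. At the start and at the end the two drawn molecules make up a single complex. The partner is a ketone: C3 carries O4 and belongs to an oxygen-containing ring fused to a chlorinated benzene ring, and a pyridyl group sits on that oxygen-containing ring. The step is a transfer of two hydrogens, one from ruthenium and one from nitrogen, to a carbonyl group. As the drawing has it, C3-H1 and O4-H6 form, and Ru1-H1 and N6-H6 break. In the arrangement computed, the aromatic ring on C3 points away from the ring ligand of Ru1.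

The forecaster was given the structures, the type of step, the method and a remark on the start, but no number. The forecaster reasoned that H1 and H6, held on adjacent atoms, would reach the carbonyl in one concerted, ring-shaped passage, with the hydride leading and the proton lagging. It judged that a hydrogen bond from H6 to O4 probably already held the starting minimum together, which kept the barrier counted from there modest. It weighed the alkoxide arm, a strong donor that made the hydride rich, against C3, a carbonyl carbon deactivated by conjugation with an aromatic ring bearing the ring oxygen as an ortho-related donor. It also reasoned that the lost attractive contact between the benzene ligand and the aryl face would push the barrier up slightly. For the product it expected a coordinatively unsaturated metal with a short amido bond to N6, which gave up the metal-hydride bond and the carbonyl's conjugation, repaid only in part by alkoxide and amido donation and by a hydrogen bond kept by the new alcohol. It therefore judged the step mildly uphill and placed the saddle point near the middle of hydride transfer, with Ru1-H1 moderately stretched and C3-H1 still long.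

Now turn to the calculation. OrbMol v2 imitates ωB97M-V/def2-TZVPD; a small network taught at that level on similar steps corrected its electronic energies. Zero-point energy is not part of the electronic energies, and a hydrogen moves in this step. The zero is the starting minimum, with gas-phase electronic energy. The path climbs to a saddle point 17.6 kcal/mol above the start. A single conformer and arrangement of the partners was followed, and a lower one may exist. The step ends 2.1 kcal/mol above its start, and that finish faces a return barrier of 15.5 kcal/mol.

What does the top look like? The hydride still bridges metal and carbon at the transition state, nearer to carbon, while the proton is on the move. At the top C3-H1 stands at 1.21 Å, and at the top Ru1-H1 comes to 1.92 Å. N6-H6 is 1.14 Å at the top, and O4-H6 measures 1.38 Å at the top. Ru1-N6 is 2.10 Å at the top, and at the top O4-C3 is 1.33 Å. The angle N6-H6-O4 is 169° at the top, and at the top the angle Ru1-H1-C3 comes to 151°. Bond lengths at the start and the end are left out, as too few were checked. The path runs through to the alcohol, and it is less sure that no ion pair, with the hydride alone moved, lies on the way behind a saddle point of its own.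

How did the forecast fare? For the barrier the forecast was 9.0 kcal/mol, 8.6 kcal/mol too low. The forecast of 4.0 kcal/mol for end minus start lay 1.9 kcal/mol too high. On C3-H1 in the transition structure the forecaster named 1.52 Å, which is 0.31 Å too long. For Ru1-H1 in the transition structure the forecast was 1.74 Å, 0.18 Å too short.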